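`C[CH:2]=[N+:3]=[N-:6].O=S(=O)(c1ccc(Cl)cc1)[C:5]#[N:8]`

Ring of five reacting atoms to keep in view: C2, N3, N6, N8 and C5, with the whole step drawn as `C[CH:2]=[N+:3]=[N-:6].O=S(=O)(c1ccc(Cl)cc1)[C:5]#[N:8]>>C[C@@H:2]1[N:3]=[N:6][N:8]=[C:5]1S(=O)(=O)c1ccc(Cl)cc1`. The step drawn here, read from left to right, is a 1,3-dipolar cycloaddition of a diazo compound to a cyano group.

Left side, two molecules. Diazoethane, `C[CH:2]=[N+:3]=[N-:6]`, has the chain C2, N3, N6, with a double bond from C2 to N3, a double bond from N3 to N6, a formal plus charge on N3 and a formal minus charge on N6. The other molecule, `[N:8]#[C:5]S(=O)(=O)c1ccc(Cl)cc1`, is a sulfonyl cyanide, and its cyano group is C5 triple-bonded to N8. The reacting carbons carry one group each that matters for the drawing: a methyl group on C2 and the para-chlorophenylsulfonyl group on C5.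

Right side, one molecule: `C[C@@H:2]1[N:3]=[N:6][N:8]=[C:5]1S(=O)(=O)c1ccc(Cl)cc1`, a triazole ring with three nitrogens in a row, N3, N6 and N8, and with C2 as its saturated carbon. Two bonds are new. C2-C5 joins the two carbons, and N6-N8 joins the terminal diazo nitrogen to the cyano nitrogen. C2-N3 drops to a single bond. C5-N8 is triple on the left and double on the right. Every pair of atoms bonded on the left is still bonded on the right, and what is gone from the drawing is bond multiplicity and the two formal charges on N3 and N6. C2 is drawn as a stereocentre in the product, with one configuration given.

The level is B3LYP-D3(BJ)/def2-SVP in the gas phase, for geometries and harmonic frequencies too; for both reaction energies the reactant side's energy is taken off the product side's: a difference between the separate, relaxed molecules of the two sides; in this class two molecules become one. For this step the calculation gives a reaction energy of -25.9 kcal/mol in electronic energy and of -21.9 kcal/mol with zero-point energy: its correction is +4.0 kcal/mol. The correction is a change in zero-point energy, the energy that every vibration keeps even at absolute zero: two molecules end as one, so free motion has turned into further vibrations, and the product side holds more zero-point energy. Leaving the class aside and counting all 22,029 computed steps in which two molecules become one, none larger than 28 non-hydrogen atoms, the corrections centre on a median of +4.5 kcal/mol, with four in five between +3.4 kcal/mol and +5.6 kcal/mol; for a step whose class is not counted, that gives: electronic reaction energy plus 4.5 kcal/mol, margin 1.1 kcal/mol. That count is mostly of cycloadditions, though, and a whole class of any kind can lie outside its margin. Among 63 counted steps of this class the median correction is +4.0 kcal/mol; +3.2 kcal/mol to +4.6 kcal/mol holds four in five; this step lies inside that range. On a further step of the class the estimate of the reaction energy with zero-point energy is its electronic reaction energy plus 4.0 kcal/mol, give or take 0.8 kcal/mol, as far as that range reaches from the median; both margins are on the correction between the two kinds of energy, neither on the level's own error. Worked on this step, the rule by the count of molecules gives -21.4 kcal/mol; computed: -21.9 kcal/mol; 0.5 kcal/mol apart, inside the count's margin of 1.1 kcal/mol. The class's rule on this step: -25.9 kcal/mol plus 4.0 kcal/mol gives -21.9 kcal/mol, which is the computed value to the tenth; of the two the class's rule lands nearer.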